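Let us put the step on the board: `CC(C)(C)[C:7]#[N+:3][N-:9]C.[CH:6]#[CH:2]>>CC(C)(C)[c:7]1[n:3][n:9](C)[cH:2][cH:6]1`. Two bonds have to be made, and nothing has to break outright: C7-C6 forms and N9-C2 forms. C7-N3 is drawn as a triple bond in `C[N-:9][N+:3]#[C:7]C(C)(C)C`, C6-C2 is the triple bond of `[CH:6]#[CH:2]`, and both of them end up as ring bonds in `C[n:9]1[cH:2][cH:6][c:7](C(C)(C)C)[n:3]1`. Walk round that ring from C7 and we pass N3, N9, C2 and C6, five atoms, and then we are back at C7. The tert-butyl group stays on C7 and the methyl group stays on N9. In the drawn reactant N3 carries a formal plus and N9 a formal minus, and the drawn product carries no formal charge.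

As drawn, from left to right, this step is a 1,3-dipolar cycloaddition of a nitrile imine to an alkyne.

We locate the saddle point and the minima on both sides by optimisation at B3LYP-D3(BJ)/def2-SVP in the gas phase. Every other level on our list is a single point on those structures. So we have three questions on the board. How high is the saddle point at the level of the optimisation? What does each other level give for those structures? And how far does each of those numbers lie from the first? Energies are given in electronic energy at B3LYP-D3(BJ)/def2-SVP in the gas phase, unless something else is named, and a barrier is counted from the separated molecules. For the height of the saddle point, the calculation gives a barrier of 3.0 kcal/mol in electronic energy above the separated molecules at B3LYP-D3(BJ)/def2-SVP in the gas phase.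

Now we go through the other levels, one name at a time. Remove the dispersion term from the energy, and we write down a barrier of 8.2 kcal/mol in electronic energy above the separated molecules at B3LYP/def2-SVP//B3LYP-D3(BJ)/def2-SVP in the gas phase. Swap the functional on the same basis set, and the calculation gives us a barrier of 2.4 kcal/mol in electronic energy above the separated molecules at PBE0-D3(BJ)/def2-SVP//B3LYP-D3(BJ)/def2-SVP in the gas phase. Keep that functional and change the basis set, and the board carries a barrier of 4.2 kcal/mol in electronic energy above the separated molecules at PBE0-D3(BJ)/def2-TZVP//B3LYP-D3(BJ)/def2-SVP in the gas phase. Two levels remain, and each has a functional and a basis set of its own. The first of them yields a barrier of 4.8 kcal/mol in electronic energy above the separated molecules at M06-2X/6-31G(d)//B3LYP-D3(BJ)/def2-SVP in the gas phase. The second comes with a barrier of 6.5 kcal/mol in electronic energy above the separated molecules at ωB97X-D/6-311+G(d,p)//B3LYP-D3(BJ)/def2-SVP in the gas phase.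

Now the two ends of the step, with the separate molecules on each side. For the level of the optimisation we note a reaction energy in electronic energy between the separate, relaxed molecules of the two sides at B3LYP-D3(BJ)/def2-SVP in the gas phase that comes to -113.8 kcal/mol. Removing the dispersion term leaves a reaction energy in electronic energy between the separate, relaxed molecules of the two sides at B3LYP/def2-SVP//B3LYP-D3(BJ)/def2-SVP in the gas phase that comes to -108.2 kcal/mol. The next line on the board is a reaction energy in electronic energy between the separate, relaxed molecules of the two sides at PBE0-D3(BJ)/def2-SVP//B3LYP-D3(BJ)/def2-SVP in the gas phase that comes to -125.3 kcal/mol. Beneath it we write a reaction energy in electronic energy between the separate, relaxed molecules of the two sides at PBE0-D3(BJ)/def2-TZVP//B3LYP-D3(BJ)/def2-SVP in the gas phase that comes to -117.8 kcal/mol. Then comes a reaction energy in electronic energy between the separate, relaxed molecules of the two sides at M06-2X/6-31G(d)//B3LYP-D3(BJ)/def2-SVP in the gas phase that comes to -119.5 kcal/mol. The list closes with a reaction energy in electronic energy between the separate, relaxed molecules of the two sides at ωB97X-D/6-311+G(d,p)//B3LYP-D3(BJ)/def2-SVP in the gas phase that comes to -115.1 kcal/mol.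

Back to the saddle point, and to the third question, taken in the same order of names. For the dispersion term alone, at B3LYP-D3(BJ)/def2-SVP, in electronic energy, the D3(BJ) dispersion term lowers the barrier, counted from the separated molecules, by 5.2 kcal/mol. With the basis set kept, going from B3LYP-D3(BJ)/def2-SVP to PBE0-D3(BJ)/def2-SVP//B3LYP-D3(BJ)/def2-SVP, in electronic energy in the gas phase, moves the barrier, counted from the separated molecules, by 0.6 kcal/mol, which counts as about the same. With the basis set changed as well, going from B3LYP-D3(BJ)/def2-SVP to PBE0-D3(BJ)/def2-TZVP//B3LYP-D3(BJ)/def2-SVP, in electronic energy in the gas phase, raises the barrier, counted from the separated molecules, by 1.1 kcal/mol. For the next name on our list, going from B3LYP-D3(BJ)/def2-SVP to M06-2X/6-31G(d)//B3LYP-D3(BJ)/def2-SVP, in electronic energy in the gas phase, raises the barrier, counted from the separated molecules, by 1.8 kcal/mol. And for the final name, going from B3LYP-D3(BJ)/def2-SVP to ωB97X-D/6-311+G(d,p)//B3LYP-D3(BJ)/def2-SVP, in electronic energy in the gas phase, raises the barrier, counted from the separated molecules, by 3.5 kcal/mol.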